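Which bonds have to be made and broken in `O=C(c1cccc[c:8]1-[c:9]1[n:7][o:1][c:2](=O)[o:4]1)C(F)(F)F>>O=C(c1cccc[c:8]1[N:7]=[C:9]=[O:4])C(F)(F)F.O=[C:2]=[O:1]`, and what does each reacting atom bear on either side of the arrow?

The step drawn here, read from left to right, is a loss of carbon dioxide from a dioxazolone to an isocyanate (the Lossen type).

C8-N7 has to form, and C8-C9, N7-O1 and C2-O4 have to break: one bond made and three broken. In the same step C9-O4 rises to a double bond, and O1-C2 rises to a double bond.

The reactant is a benzene ring with two substituents on neighbouring carbons, and its other four ring carbons each bear hydrogen. One of the two substituted carbons is C8, which bears C9 of a five-membered heterocycle. The other bears a ketone carbonyl, whose carbon also carries a trifluoromethyl group. The five-membered ring runs C9, N7, O1, C2, O4 and closes back on C9, so it holds two carbons, one nitrogen and two oxygens. C9 has N7, O4 and C8 as its neighbours and bears no hydrogen. N7 is bonded to C9 and O1 and bears no hydrogen either. C2 stands between O1 and O4 and carries a carbonyl oxygen outside the ring. The reactant has no formal charges.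

N7-O1 and C2-O4 lie on opposite sides of the ring, so their breaking divides it into two fragments: C2 with O1 and the carbonyl oxygen, and C9 with N7 and O4. In the products, C8 bears N7 in place of C9, and C9 has double bonds to N7 and O4, the isocyanate group of `O=C=Nc1ccccc1C(=O)C(F)(F)F`. C2 has double bonds to both its oxygens, in `O=C=O`. The trifluoromethyl ketone takes no part in these changes and stays on its ring carbon.

Counted from the reactant at its lowest located minimum; in this class one molecule passes through the saddle point; all at B3LYP-D3(BJ)/def2-SVP, geometries and harmonic frequencies too, as an ideal gas at 298.15 K and 1 atm. The Gibbs free energy of activation is the electronic barrier plus the changes in zero-point energy and thermal enthalpy, plus the entropy term, which is minus the temperature times the change in entropy. In electronic energy 39.4 kcal/mol, in free energy 34.9 kcal/mol: this reaction's correction comes to -4.5 kcal/mol. One molecule keeps its translation and nearly all its rotation: the entropy term alone comes to -2.0 kcal/mol. In the 233 reactions counted for this class the median correction is -4.2 kcal/mol, four in five from -4.8 kcal/mol to -3.7 kcal/mol; here it lies inside that range. A margin of 0.6 kcal/mol around the electronic barrier less 4.2 kcal/mol took in at least four in five of these reactions: keep it for a further reaction. What the median correction gives here, 35.2 kcal/mol, misses the computed 34.9 kcal/mol by 0.3 kcal/mol: inside the margin.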